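A: Start with the ethyl case as drawn, `CC[CH2:8][C@@H:4](CC)[O:7][C:1](SC)=[S:9]>>CC/[CH:8]=[CH:4]\CC.CS[C:1](=[O:7])[SH:9]`. In the reactant `CC[CH2:8][C@@H:4](CC)[O:7][C:1](=[S:9])SC`, O7 sits on C4 and links it to the thiocarbonyl carbon C1, which also carries S9 and a sulfur with a methyl group. C4 bears an ethyl group, and its neighbour C8 bears H8 and another ethyl group.

B: And the other member?

A: `CC[C@H:4]([CH2:8]C(F)(F)F)[O:7][C:1](=[S:9])SC`, the trifluoromethyl member. The one change is the group on C8: trifluoromethyl in place of ethyl.

B: So the change sits on a reacting atom?

A: Yes, on an atom that loses a bond. H8-C8 breaks, H8-S9 forms and C4-O7 breaks, while C8-C4 and C1-O7 rise to double bonds and C1-S9 drops to a single bond. At the transition state the reacting atoms form a ring of six atoms: H8, C8, C4, O7, C1 and S9.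

B: What would one expect from the structures alone?

A: The forecaster reasoned that the carbon-oxygen cleavage would run somewhat ahead of the hydrogen transfer. Positive character should then gather on C4. An ethyl group on C8 should support that character and should sit comfortably on the forming double bond. A trifluoromethyl group should pull electron density by induction and work against that character, and it should weaken the forming double bond. The forecaster thought that a more acidic H8 would give S9 only minor help. The forecaster concluded that the ethyl member would have the lower barrier and that a clear gap would separate the two.

B: The energies, then.

A: Energies are given in electronic energy at ωB97M-V/def2-TZVP//B3LYP-D3(BJ)/def2-SVP in the gas phase and a barrier is counted from the reactant at its lowest located minimum, unless something else is named. On the order of the two members, the blind forecast that the ethyl member would have the lower barrier holds: the barrier in electronic energy above the reactant at its lowest located minimum at ωB97M-V/def2-TZVP//B3LYP-D3(BJ)/def2-SVP in the gas phase for the trifluoromethyl member, 45.1 kcal/mol, is higher than that for the ethyl member, 41.0 kcal/mol. The blind forecast of 3.0 kcal/mol for the gap by which the ethyl member would lie below the other, both barriers taken in electronic energy above the reactant at its lowest located minimum at ωB97M-V/def2-TZVP//B3LYP-D3(BJ)/def2-SVP in the gas phase, came out 1.1 kcal/mol too small, which counts as a hit.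

B: And the difference itself?

A: In the calculation, the barrier in electronic energy above the reactant at its lowest located minimum at ωB97M-V/def2-TZVP//B3LYP-D3(BJ)/def2-SVP in the gas phase of the ethyl member lies 4.1 kcal/mol below that of the trifluoromethyl member.

B: Now the transition states. Start at the carbon that carries the change: what of H8-C8?

A: By bond order is meant the Wiberg bond order in the IAO basis, at B3LYP-D3(BJ)/def2-SVP. For this bond, H8-C8 at the transition state of the ethyl member, 1.22 Å, is shorter than that bond at the transition state of the trifluoromethyl member, 1.27 Å, and the share of its change in bond order that H8-C8 has made at the transition state of the ethyl member, 36%, is smaller than that at the transition state of the trifluoromethyl member, 42%.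

B: Next door at C4, what of the carbon-oxygen bond?

A: In the optimised structures, C4-O7 at the transition state of the ethyl member, 2.18 Å, is longer than that bond at the transition state of the trifluoromethyl member, 2.13 Å. The share of its change in bond order that C4-O7 has made at the transition state of the trifluoromethyl member, 70%, and that at the transition state of the ethyl member, 73%, are about the same.

B: Within each member, how do these two bonds stand against one another?

A: C4-O7 is further along than H8-C8 at the transition state of the ethyl member, and C4-O7 is further along than H8-C8 at the transition state of the trifluoromethyl member. Along the path, the transition state is central in both members.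

B: Where does the step end?

A: For the full step, the reaction energy in electronic energy between the separate, relaxed molecules of the two sides at ωB97M-V/def2-TZVP//B3LYP-D3(BJ)/def2-SVP in the gas phase for the ethyl member, 15.3 kcal/mol, is lower than that for the trifluoromethyl member, 17.3 kcal/mol.

B: That leaves the new bond at S9.

A: Here H8-S9 at the transition state of the trifluoromethyl member, 1.75 Å, is shorter than that bond at the transition state of the ethyl member, 1.85 Å, and the share of its change in bond order that H8-S9 has made at the transition state of the ethyl member, 30%, is smaller than that at the transition state of the trifluoromethyl member, 38%.

B: Does the H8-S9 distance at the transition state go along with the barrier?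

A: In this pair the lower barrier in electronic energy above the reactant at its lowest located minimum at ωB97M-V/def2-TZVP//B3LYP-D3(BJ)/def2-SVP in the gas phase goes with the longer H8-S9 distance at the transition state.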